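Look at the reaction as drawn, `C[c:11]1[n:4][cH:5][cH:10][n:9][n:7]1.NC(=O)[CH:8]=[CH2:3]>>C[C@@:11]12[N:4]=[CH:5][C@@H:10]([N:9]=[N:7]1)[C@@H:8](C(N)=O)[CH2:3]2`, and begin with what sits on the four carbons that get new bonds. C11 carries a methyl group and has a ring nitrogen on either side, N4 and N7. C10 carries one hydrogen, with N9 on one side and C5 on the other. On the alkene, C8 carries the primary amide group and one hydrogen, and C3 is a methylene end with two hydrogens. As drawn, from left to right, this step is a Diels-Alder reaction of an azine with an alkene.

What are the two molecules, then? The azine `Cc1nccnn1` is a six-membered ring of three nitrogens and three carbons, and you will find the methyl group as its one substituent. The alkene `[CH2:3]=[CH:8]C(N)=O` has the carbon of its amide group attached directly to C8.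

Which bonds form? Two, and you can find them by reading the labels across the arrow. C11-C3 forms, and C10-C8 forms. So the ring carbon with the methyl group is joined to the methylene end, and the ring carbon with the hydrogen is joined to the alkene carbon with the amide group. Does any bond break outright? As drawn, none does: every atom of both molecules ends up in the one product.

What happens to the bonds that stay? Walk round the ring with me. C11-N7 drops to a single bond. N9-C10 drops to a single bond. C11-N4 drops to a single bond, and C5-C10 drops to a single bond. N7-N9 rises to a double bond, and N4-C5 rises to a double bond. On the alkene, C3-C8 drops to a single bond.

What do you have at the end? The product is `C[C@@:11]12[CH2:3][C@H:8](C(N)=O)[C@@H:10]([CH:5]=[N:4]1)[N:9]=[N:7]2`. C11 and C10 are now bridgeheads, tied to each other by three bridges of two atoms each: N7 and N9, N4 and C5, C3 and C8. C11 holds the methyl group, N4, N7 and C3, and it has no hydrogen. C10 holds its hydrogen, N9, C5 and C8. The amide group stays on C8, right next to C10, and C3, with its two hydrogens, stands next to C11. All three nitrogens remain in the product, each of them in a double bond.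

Energies are electronic, at B3LYP-D3(BJ)/def2-SVP in the gas phase, counted from the complex of the two partners; how far a bond has come means the share made of its change in Wiberg bond order between the path's two ends. This step's barrier is 22.4 kcal/mol and its reaction energy -6.5 kcal/mol. The saddle point in numbers: C11-C3 2.10 Å (bond order 0.41) and C10-C8 2.13 Å (bond order 0.40). 44%: so far, on the mean, the two forming bonds have come at the saddle point; over 210 steps of the class, computed alike, the median is 42%, and the middle eight tenths run from 39% to 44%: this step lies at the upper edge of that span. Of these steps the half with a reaction energy of -7.0 kcal/mol or under has its saddle points at a median of 41%, the other half at 43%: in this class the bonds have come less far at the saddle points of the more downhill steps; this step is of the less downhill half. Beside two other classes computed alike, from the most downhill on, each with its median reaction energy and the median of how far the bonds have come at its saddle points: a 1,3-dipolar cycloaddition of an azide to an alkyne, 145 steps: -66.6 kcal/mol, 22%; a transfer of two hydrogens from an amine borane to an imine, 36 steps: -19.1 kcal/mol, 38%; this step's class, 210 steps: -7.0 kcal/mol, 42%. For steps of this kind the more reliable ωB97M-V/def2-TZVP puts the reaction energy about 6 kcal/mol lower than B3LYP-D3(BJ)/def2-SVP does, which would make it about -12 kcal/mol for this step. At ωB97M-V/def2-TZVP the median reaction energy for this step's class would be about -13 kcal/mol in place of -7.0 kcal/mol.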